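How high is the barrier to this ring closure? I begin with the drawing: `c1(c(C)ccc(OC)[c:6]1)N(C([C@H]1N(CCC1)S(=O)(=O)c1cccc2cccnc21)=O)C[CH:7]=[CH2:2]>>Cc1c2[c:6]([CH2:2][CH:7]CN2C([C@@H]2CCCN2S(=O)(=O)c2c3ncccc3ccc2)=O)c(cc1)OC`. The drawing shows a six-membered ring closure by an aryl radical onto an allyl group.

I read the bonds now. C6 is the aryl carbon that carries the radical. C2 is the terminal methylene carbon of the allyl group, and C7 is its inner carbon. One bond forms: C2-C6. The C2-C7 double bond becomes a single bond. In the product as drawn, the radical centre is C7.

Next, the neighbours. C6 sits between two ring carbons. One bears the methoxy group, the other bears the amide nitrogen. That nitrogen holds the allyl group through its methylene carbon. It also holds a carbonyl group, which is attached to a pyrrolidine ring bearing a sulfonyl group.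

Two questions are open. How far apart are C2 and C6 in the transition state? And how much has C2-C7 stretched there?

I go to the transition state. The optimised structure has C2-C6 of length 2.33 Å in the transition state, alongside a C2-C7 distance of 1.35 Å in the transition state. I set the reactant beside it and read a C2-C7 distance of 1.32 Å at the reactant end of the path. In the product I read a C2-C6 distance of 1.51 Å at the product end of the path, alongside a C2-C7 distance of 1.49 Å at the path's product end.

Now I turn to the energy. For the climb, barriers start from the minimum at the start of the path, in gas-phase electronic energy. A neural network potential named OrbMol v2 produced the energies and geometries. I can answer my opening question: the calculation yields a barrier of 5.2 kcal/mol. One thing remains for me: where does the step finish? The two sides differ by a -39.4 kcal/mol reaction energy, between the minima at either end. The path began from one starting conformer. The potential approximates ωB97M-V in def2-TZVPD.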